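Before any energy is trusted, what do the drawings themselves settle? Take `C=C/[CH:1]=[N+:8](/C)[O-:5]` and `O=C/[CH:2]=[CH:3]/C(F)(F)F`. In the first molecule, C1 carries a vinyl group and is doubly bonded to N8. N8 carries a methyl group and O5, with a formal positive charge on N8 and a formal negative charge on O5. In the second molecule, C2 and C3 are joined by a double bond; C2 carries the formyl group and C3 the trifluoromethyl group.

What do these atoms become? The change as drawn is `C=C/[CH:1]=[N+:8](/C)[O-:5].O=C/[CH:2]=[CH:3]/C(F)(F)F>>C=C[C@H:1]1[N:8](C)[O:5][C@H:3](C(F)(F)F)[C@H:2]1C=O`. As drawn, from left to right, this step is a 1,3-dipolar cycloaddition of a nitrone to an alkene. Two bonds form, C1-C2 and O5-C3, and a five-membered ring closes through C1, N8, O5, C3 and C2. C1-N8 drops to a single bond, and so does C2-C3. The vinyl group stays on C1, the formyl group on C2 and the trifluoromethyl group on C3.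

Which saddle point is meant? It is the exo one, in which the formyl group is s-trans to the C2-C3 double bond and the reacting atoms form a ring of five atoms. What the drawing leaves open is an energy, and a sceptic asks at once for the level behind that energy. The saddle point and the minima on both sides were optimised at B3LYP-D3(BJ)/def2-SVP, and every other level here is a single point on those geometries. The setting, unless another is named: electronic energy, B3LYP-D3(BJ)/def2-SVP, the gas phase, with a barrier measured from the separated molecules.

What does each change of level do to the barrier of this one saddle point, in which direction and by how much? Take the four other levels one at a time. In electronic energy in the gas phase, the change from B3LYP-D3(BJ)/def2-SVP to PBE0-D3(BJ)/def2-SVP//B3LYP-D3(BJ)/def2-SVP lowers the barrier, counted from the separated molecules, by 2.0 kcal/mol. The second level keeps the name of that functional on another basis set: in electronic energy in the gas phase, the change from B3LYP-D3(BJ)/def2-SVP to PBE0-D3(BJ)/def2-TZVP//B3LYP-D3(BJ)/def2-SVP raises the barrier, counted from the separated molecules, by 3.8 kcal/mol. The third level stands on another functional: in electronic energy in the gas phase, the change from B3LYP-D3(BJ)/def2-SVP to ωB97X-D/6-311+G(d,p)//B3LYP-D3(BJ)/def2-SVP raises the barrier, counted from the separated molecules, by 5.1 kcal/mol. The fourth keeps that functional on another basis set: in electronic energy in the gas phase, the change from B3LYP-D3(BJ)/def2-SVP to ωB97X-D/def2-TZVP//B3LYP-D3(BJ)/def2-SVP raises the barrier, counted from the separated molecules, by 7.6 kcal/mol.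

Those are shifts. What has to be known next is the barrier itself at each level. One set of structures, the saddle point and the minima on both sides as optimised at B3LYP-D3(BJ)/def2-SVP, gives a barrier in electronic energy above the separated molecules in the gas phase of 4.0 kcal/mol at B3LYP-D3(BJ)/def2-SVP, 2.0 kcal/mol at PBE0-D3(BJ)/def2-SVP, 7.8 kcal/mol at PBE0-D3(BJ)/def2-TZVP, 9.1 kcal/mol at ωB97X-D/6-311+G(d,p) and 11.6 kcal/mol at ωB97X-D/def2-TZVP.

And the reaction as a whole, product against reactants? The optimised minima carry a reaction energy of -22.1 kcal/mol between the separate, relaxed molecules of the two sides, in electronic energy at B3LYP-D3(BJ)/def2-SVP in the gas phase. The same minima come to a reaction energy of -29.4 kcal/mol between the separate, relaxed molecules of the two sides, in electronic energy at PBE0-D3(BJ)/def2-SVP//B3LYP-D3(BJ)/def2-SVP in the gas phase, and to a reaction energy of -22.3 kcal/mol between the separate, relaxed molecules of the two sides, in electronic energy at PBE0-D3(BJ)/def2-TZVP//B3LYP-D3(BJ)/def2-SVP in the gas phase. The remaining two levels give a reaction energy of -24.1 kcal/mol between the separate, relaxed molecules of the two sides, in electronic energy at ωB97X-D/6-311+G(d,p)//B3LYP-D3(BJ)/def2-SVP in the gas phase, and a reaction energy of -22.2 kcal/mol between the separate, relaxed molecules of the two sides, in electronic energy at ωB97X-D/def2-TZVP//B3LYP-D3(BJ)/def2-SVP in the gas phase.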